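`CC(C)C[C:4](=[O:1])/[CH:9]=[CH:7]\[O:6][SiH:8](C)C`

Let us look at the drawing before anything else. C4 carries an isobutyl group and the carbonyl oxygen O1, and it is bonded to C9. C9 bears one hydrogen and is double-bonded to C7, and C7 bears one hydrogen and the oxygen O6. O6 carries Si8, and Si8 holds two methyl groups and a hydrogen. So O1 and O6 stand at the two ends of a chain of three carbons: C4, C9 and C7.

Here is the step as drawn: `CC(C)C[C:4](=[O:1])/[CH:9]=[CH:7]\[O:6][SiH:8](C)C>>CC(C)C/[C:4]([O:1][SiH:8](C)C)=[CH:9]/[CH:7]=[O:6]`.

As drawn, from left to right, this step is a 1,5-shift of a silyl group between the two oxygens of a silyl enol ether of a 1,3-dicarbonyl compound.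

Reading from left to right, the O1-Si8 bond forms and the O6-Si8 bond breaks. C4-C9 rises to a double bond and C7-O6 rises to a double bond. O1-C4 drops to a single bond and C9-C7 drops to a single bond. The isobutyl group stays on C4, and Si8 keeps its two methyl groups and its hydrogen.

What the drawing leaves open is the energy. The saddle point and the minima on both sides are optimised at B3LYP-D3(BJ)/def2-SVP in gas phase. Every other level we use here is a single point on those optimised structures. So we write three questions on the board. How high is the saddle point above the reactant? How do the two ends of the step lie relative to each other? And how far do these numbers differ from level to level?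

Barriers are counted from the reactant at its lowest located minimum; unless something else is named they are given in electronic energy, in the gas phase, at B3LYP-D3(BJ)/def2-SVP. For this step the calculation gives a barrier of 7.6 kcal/mol in electronic energy above the reactant at its lowest located minimum at B3LYP-D3(BJ)/def2-SVP in the gas phase. Between the two ends of the step stands a reaction energy in electronic energy between the separate, relaxed molecules of the two sides at B3LYP-D3(BJ)/def2-SVP in the gas phase that comes to -0.5 kcal/mol.

We go through the other levels one at a time, and the one with the other basis set comes up next. Here we have a barrier of 7.8 kcal/mol in electronic energy above the reactant at its lowest located minimum at B3LYP/6-31G(d)//B3LYP-D3(BJ)/def2-SVP in the gas phase. For the two ends of the step we find a reaction energy in electronic energy between the separate, relaxed molecules of the two sides at B3LYP/6-31G(d)//B3LYP-D3(BJ)/def2-SVP in the gas phase that comes to 1.1 kcal/mol. Set against B3LYP-D3(BJ)/def2-SVP, B3LYP/6-31G(d)//B3LYP-D3(BJ)/def2-SVP moves the barrier, counted from the reactant at its lowest located minimum, by 0.2 kcal/mol, which counts as about the same, both in electronic energy in the gas phase.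

Then come two levels that keep the basis set of the optimisation and carry other functionals. The calculation now yields a barrier of 6.2 kcal/mol in electronic energy above the reactant at its lowest located minimum at PBE0-D3(BJ)/def2-SVP//B3LYP-D3(BJ)/def2-SVP in the gas phase. The two ends of the step are separated by a reaction energy in electronic energy between the separate, relaxed molecules of the two sides at PBE0-D3(BJ)/def2-SVP//B3LYP-D3(BJ)/def2-SVP in the gas phase that comes to 0.0 kcal/mol. Set against B3LYP-D3(BJ)/def2-SVP, PBE0-D3(BJ)/def2-SVP//B3LYP-D3(BJ)/def2-SVP lowers the barrier, counted from the reactant at its lowest located minimum, by 1.4 kcal/mol, both in electronic energy in the gas phase.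

The last entry on the board has a barrier of 8.0 kcal/mol in electronic energy above the reactant at its lowest located minimum at ωB97X-D/def2-SVP//B3LYP-D3(BJ)/def2-SVP in the gas phase. Beside it we write a reaction energy in electronic energy between the separate, relaxed molecules of the two sides at ωB97X-D/def2-SVP//B3LYP-D3(BJ)/def2-SVP in the gas phase that comes to -0.2 kcal/mol. Set against B3LYP-D3(BJ)/def2-SVP, ωB97X-D/def2-SVP//B3LYP-D3(BJ)/def2-SVP moves the barrier, counted from the reactant at its lowest located minimum, by 0.4 kcal/mol, which counts as about the same, both in electronic energy in the gas phase.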